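The forecaster could see the structures, the bonds that change, the level and the medium. It could see no number of the calculation: no energy, no distance, no charge. The step before it was `C[N+:1](C)([C@@H:7](CCc1ccco1)[CH3:8])[O-:3]>>c1coc(CC[CH:7]=[CH2:8])c1.C[N:1](C)[OH:3]`. The step drawn here, read from left to right, is a Cope elimination.

What has to change? In the reactant `[CH3:8][C@H:7](CCc1ccco1)[N+:1](C)(C)[O-:3]`, N1 carries a formal positive charge and bears two methyl groups, O3 with its formal negative charge, and C7. C7 holds the methyl carbon C8 and a two-carbon chain that ends at a furan ring. The two products are `[CH2:8]=[CH:7]CCc1ccco1`, a terminal alkene, and `C[N:1](C)[OH:3]`. H8-O3 forms, H8-C8 and C7-N1 break, and C8-C7 rises to a double bond.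

What could be reasoned from the drawing alone? The forecaster pictured a single concerted step in which O3 took H8 from C8 as C7-N1 broke. It reasoned that the furan ring two carbons away would play no electronic part beyond that of an ordinary alkyl group. The forecaster assumed that the step would need mild heating. It inferred a figure for the barrier from that. The forecaster pictured a compact transition state. It expected C7-N1 to be clearly stretched past its length in the reactant. It also expected H8-O3 to remain clearly longer than in the product. The forecaster concluded that the transition state would be central.

How long is the forming bond at the saddle point? The path ends with an H8-O3 distance of 0.97 Å at the product end of the path, and the optimised saddle point has an H8-O3 distance of 1.28 Å at the transition state. The forecast of 1.25 Å for H8-O3 came out 0.03 Å too short, which counts as a hit.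

And the bond that H8 leaves? The calculation starts from an H8-C8 distance of 1.10 Å at the reactant end of the path and reaches an H8-C8 distance of 1.33 Å at the transition state.

What of the carbon-nitrogen bond? The computed structures have a C7-N1 distance of 1.55 Å at the reactant end of the path and a C7-N1 distance of 2.12 Å at the transition state. The forecast of 2.02 Å for C7-N1 came out 0.10 Å too short, which counts as a hit. The chain from H8 through C8 and C7 to N1 has an angle H8-C8-C7-N1 of -1° at the transition state.

What do these distances amount to in terms of bonding? The charges are IAO charges and the bond orders are of Wiberg's kind, in the IAO basis, at B3LYP-D3(BJ)/def2-SVP. The saddle point has an H8-O3 bond order of 0.41 at the transition state and an H8-C8 bond order of 0.48. Beside them stand a C7-N1 bond order of 0.38 and a C8-C7 bond order of 1.35. The bond order of C7-N1 at the transition state, 0.38, is smaller than that of H8-C8, 0.48.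

Where does the charge sit on the two atoms that start out formally charged? For the oxygen, the calculation assigns a charge of -0.71 e on O3 at the reactant end of the path and a charge of -0.49 e on O3 at the transition state. For the nitrogen, the pair reads as a charge of 0.28 e on N1 at the reactant end of the path and a charge of 0.11 e on N1 at the transition state.

How far along the path does the saddle point stand? H8-O3 stands at 48% of its change in bond order, and H8-C8 stands at 49% of its change in bond order. At the transition state, H8-C8 and H8-O3 are about equally far along. For the carbon-nitrogen bond, C7-N1 stands at 56% of its change in bond order at the transition state. On average the three forming and breaking bonds stand at 51% of their change in bond order. The blind forecast that the transition state would be central holds: this is a central transition state.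

Now the energies, beginning with the balance of the whole step. What follows is free energy (low modes after Grimme, 1 atm) at ωB97M-V/def2-TZVP on geometries from B3LYP-D3(BJ)/def2-SVP in the gas phase, with each barrier counted from the reactant at its lowest located minimum, wherever nothing else is named. For the two sides of the step, the calculation arrives at a reaction energy that comes to -11.1 kcal/mol between the separate, relaxed molecules of the two sides, in free energy (low modes after Grimme, 1 atm) at ωB97M-V/def2-TZVP//B3LYP-D3(BJ)/def2-SVP in the gas phase.

What does a surrounding continuum do to the climb? With the polar medium, the barrier, counted from the reactant at its lowest located minimum, rises by 4.0 kcal/mol on the way from the gas phase into a conductor-like polarizable continuum model of acetonitrile, at B3LYP-D3(BJ)/def2-SVP, in electronic energy. The second model of that medium gives its own answer: the barrier, counted from the reactant at its lowest located minimum, rises by 2.7 kcal/mol on the way from the gas phase into the SMD (solvation model based on density) continuum model of acetonitrile, at B3LYP-D3(BJ)/def2-SVP, in electronic energy. Turning to the nonpolar medium, the barrier, counted from the reactant at its lowest located minimum, rises by 2.1 kcal/mol on the way from the gas phase into a conductor-like polarizable continuum model of toluene, at B3LYP-D3(BJ)/def2-SVP, in electronic energy. With its second model, the barrier, counted from the reactant at its lowest located minimum, moves by 0.6 kcal/mol on the way from the gas phase into the SMD (solvation model based on density) continuum model of toluene, at B3LYP-D3(BJ)/def2-SVP, in electronic energy: the two values count as about the same.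

How high, finally, is the barrier itself? Keeping the structures of the saddle point and of the minima on both sides as B3LYP-D3(BJ)/def2-SVP gave them, the barrier in free energy (low modes after Grimme, 1 atm) above the reactant at its lowest located minimum in the gas phase is 14.3 kcal/mol at B3LYP-D3(BJ)/def2-SVP, 15.2 kcal/mol at B3LYP-D3(BJ)/def2-TZVP, 23.5 kcal/mol at M06-2X/6-31G(d), 15.4 kcal/mol at PBE0-D3(BJ)/def2-SVP and 21.6 kcal/mol at ωB97M-V/def2-TZVP. The blind forecast of 27.0 kcal/mol for the barrier in free energy (low modes after Grimme, 1 atm) above the reactant at its lowest located minimum at ωB97M-V/def2-TZVP//B3LYP-D3(BJ)/def2-SVP in the gas phase came out 5.4 kcal/mol too high.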